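Let us look at what we have on the board, `COC(=O)C[C:1]1=[C:2](C)[CH2:3][S@:8](=O)[O:7][CH2:5]1`. We count six ring atoms: C1, C2, C3, S8, O7 and C5. The ring's double bond joins C1 to C2. C1 carries a methylene group that leads on to the methyl ester, and C2 carries a methyl group. Next to C2 stands C3, a ring methylene bonded to S8. Next to C1 stands C5, a second ring methylene, and it is bonded to O7. S8 stands between C3 and O7 and carries one further oxygen outside the ring.

Now the change we want to follow, `COC(=O)C[C:1]1=[C:2](C)[CH2:3][S@:8](=O)[O:7][CH2:5]1>>COC(=O)C[C:1]([C:2](C)=[CH2:3])=[CH2:5].O=[S:8]=[O:7]`. C3-S8 breaks and C5-O7 breaks. That leaves us with sulfur dioxide, `O=[S:8]=[O:7]`, and the diene `[CH2:3]=[C:2](C)[C:1](=[CH2:5])CC(=O)OC`. Reading the two sides against each other, C2-C1 drops to a single bond, while C3-C2 and C1-C5 each rise to a double bond. O7-S8 gains double-bond character.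

Where, then, is the fork? The two paths break the same bonds and reach the same products. They go by two names, exo and endo, and each has a transition state in which the reacting atoms form a ring of six atoms.

The forecaster pictured the outer oxygen on S8 over the forming diene in the endo shape. The forecaster reasoned that this oxygen should accept some electron density from the forming diene. The forecaster thought that such a contact should help the endo shape. Against it the methyl group on C2 should work. The forecaster judged that the contact would survive in a loose transition state and that the methyl group would erode part of the advantage. The forecaster expected that the endo transition state would lie below the exo one. The forecaster guessed a figure for that gap as well.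

Here the level is ωB97M-V/def2-TZVP//B3LYP-D3(BJ)/def2-SVP in the gas phase, energies are told in electronic energy and a barrier is measured from the reactant at its lowest located minimum, save where something else is named. Now the two barriers. The blind forecast that the endo path would have the lower barrier holds: the barrier in electronic energy above the reactant at its lowest located minimum at ωB97M-V/def2-TZVP//B3LYP-D3(BJ)/def2-SVP in the gas phase on the endo path, 22.5 kcal/mol, is lower than that on the exo path, 25.8 kcal/mol. The blind forecast of 1.5 kcal/mol for the gap by which the endo path would lie below the other, both barriers taken in electronic energy above the reactant at its lowest located minimum at ωB97M-V/def2-TZVP//B3LYP-D3(BJ)/def2-SVP in the gas phase, came out 1.8 kcal/mol too small, which counts as a hit.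

Let us follow each path to its saddle point. On the exo path the optimised structure has 2.28 Å for C3-S8 and 1.97 Å for C5-O7 at the exo transition state. On the endo path we find 2.23 Å for C3-S8 and 2.01 Å for C5-O7 at the endo transition state.

Putting the two paths side by side, the endo path is favoured over the exo path, of the paths computed, and the barrier in electronic energy above the reactant at its lowest located minimum at ωB97M-V/def2-TZVP//B3LYP-D3(BJ)/def2-SVP in the gas phase of the endo path lies 3.3 kcal/mol below that of the exo path.

Where do the two saddle points differ? For the bond to sulfur, C3-S8 at the endo transition state, 2.23 Å, is shorter than that bond at the exo transition state, 2.28 Å. For the bond to O7, C5-O7 at the exo transition state, 1.97 Å, is shorter than that bond at the endo transition state, 2.01 Å.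

We also want to ask how far the bonds have come, and a note on terms belongs here: the bond orders are of Wiberg's kind, in the IAO basis, at B3LYP-D3(BJ)/def2-SVP. The two paths are about the same in the mean share of their change in bond order that the two breaking bonds have made and the synchronicity, all at the transition state. And where on the path do the saddle points stand? The transition state is central in both paths.

What about the products? Both paths lead to the same pair of molecules. The reaction energy in electronic energy between the separate, relaxed molecules of the two sides at ωB97M-V/def2-TZVP//B3LYP-D3(BJ)/def2-SVP in the gas phase on the exo path, 10.0 kcal/mol, and that on the endo path, 10.0 kcal/mol, are about the same.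

We put one further pair of barriers on the board, where the barrier in electronic energy above the reactant at its lowest located minimum at B3LYP-D3(BJ)/def2-SVP in the gas phase on the endo path, 16.9 kcal/mol, is lower than that on the exo path, 19.7 kcal/mol.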